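`COCc1cccc([C:5]#[N+:2][S-:9])c1.Br[C:7]#[CH:8]>>COCc1cccc(-[c:5]2[n:2][s:9][cH:8][c:7]2Br)c1`

`CCOc1cccc([C:5]#[N+:2][S-:9])c1.Br[C:7]#[CH:8]>>CCOc1cccc(-[c:5]2[n:2][s:9][cH:8][c:7]2Br)c1`

Each of the two reactions drawn here, read from left to right, is a 1,3-dipolar cycloaddition of a nitrile sulfide to an alkyne.

What stays the same in both: the alkyne partner is bromoacetylene, with bromine on C7 and hydrogen on C8. The other partner reacts through the chain C5, N2, S9 of a nitrile sulfide, drawn with a positive charge on N2 and a negative charge on S9, and C5 carries a benzene ring. Two bonds form in each reaction, C5-C7 and S9-C8, and no bond breaks. C5-N2 and C7-C8 are triple bonds in the reactants and end up as bonds of the new ring.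

The one change is a group on the benzene ring, meta to the ring carbon that holds C5. In the methoxymethyl member, a methylene carbon is bonded to the ring and carries a methoxy group through its oxygen. In the ethoxy member, an oxygen is bonded directly to the ring and carries an ethyl group. Either way, the group sits further off: it is on no reacting atom and on no neighbour of one. Between its ring carbon and C5 stand one further ring carbon and the ring carbon that holds C5.

Each product is a five-membered isothiazole ring. Going round it, the atoms are C5, N2, S9, C8, C7. The substituted benzene ring stays on C5, bromine stays on C7, and the hydrogen stays on C8, next to sulfur.

All barriers here come from one level, B3LYP-D3(BJ)/def2-SVP, in the gas phase; for either member a barrier is the height above the separated molecules; a gap is called only where it is larger than 1.0 kcal/mol; both kinds of energy are computed on one set of geometries, optimised at B3LYP-D3(BJ)/def2-SVP, with the harmonic frequencies from there; for the free energies every molecule counts as an ideal gas at 1 atm and 298.15 K; the free energy, unlike the electronic energy, counts that two separate molecules give up free motion to reach one saddle point.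

The barriers in electronic energy are 7.2 kcal/mol for the methoxymethyl member and 7.6 kcal/mol for the ethoxy member; the gap, 0.4 kcal/mol, is too close to call.

The methoxymethyl member's barrier stands at 17.8 kcal/mol and the ethoxy member's at 19.2 kcal/mol in free energy: the methoxymethyl member has the lower barrier, by 1.4 kcal/mol.

From electronic energy to free energy the methoxymethyl member's barrier moves by +10.6 kcal/mol and the ethoxy member's by +11.6 kcal/mol; taken as the ethoxy member's barrier less the methoxymethyl member's, the gap is +0.4 kcal/mol in electronic energy and +1.4 kcal/mol in free energy, a move of 1.0 kcal/mol.

Across 312 counted pairs of 247 reactions in this class, the sizes of the moves have these medians: 11.5 kcal/mol for a barrier, 0.4 kcal/mol for a gap; for eight of ten gaps the move is 1.0 kcal/mol or less; of the 99 pairs whose gap is called in electronic energy, the order in free energy is the same in 73, the reverse in none and too close to call in 26; this pair is among those counted.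

Should a further pair of this class come up, the gap in free energy is usually found within 1.0 kcal/mol of the gap in electronic energy; the barriers themselves move at least twice as far: 11.5 kcal/mol in the median against 0.4 kcal/mol; the 1.0 kcal/mol comes from the spread of the gaps' moves and says nothing of the error of the harmonic treatment.

For this pair the gap's move is 1.0 kcal/mol: within the 1.0 kcal/mol that covers eight cases of ten; the order of the two is too close to call in electronic energy and called in free energy, with the methoxymethyl member the lower.

How often such an estimate holds was counted on some computed cases of the class; for further cases it may hold less often.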